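Which bonds are made and broken in the step `CC(=O)Oc1cc[n:5]cc1.C[C:3]1(C(F)(F)F)[O:6][O:7]1>>CC(=O)Oc1cc[n+:5]([O-:6])cc1.C[C:3](C(F)(F)F)=[O:7]`, and what does each molecule on its two sides look like?

The step drawn here, read from left to right, is an oxidation of a pyridine at nitrogen to its N-oxide by a dioxirane.

N5-O6 is the one bond that is new on the product side, and O6-O7 and O6-C3 are the two that are gone. O7-C3 rises to a double bond. O6 is the atom that passes from the dioxirane to N5.

The left side holds two molecules. The pyridine is a six-membered ring of five carbons and one nitrogen atom. Its ring nitrogen is N5, bonded to two ring carbons, each of which bears a hydrogen, and N5 carries neither a hydrogen nor a substituent. The ring carbon opposite N5 bears an acetate ester through an oxygen atom, which is joined on its other side to a carbonyl carbon with a methyl group. The dioxirane is a three-membered ring of one carbon and two oxygen atoms. Its carbon, C3, carries a methyl group and a trifluoromethyl group, and its oxygens are O6 and O7.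

The right side also holds two molecules. In the N-oxide, N5 has three neighbours, the two ring carbons and O6, with a formal positive charge on N5 and a formal negative charge on O6, which is a terminal oxygen. The other product is a ketone, trifluoroacetone, whose carbonyl oxygen is O7. Its carbonyl carbon, C3, has three neighbours: O7, the methyl group and the trifluoromethyl group.

Both levels are run on one set of geometries, from B3LYP-D3(BJ)/def2-SVP; the energies are electronic, in the gas phase; a reaction energy is the difference between the separate, relaxed molecules of the two sides. From B3LYP-D3(BJ)/def2-SVP to ωB97M-V/def2-TZVP this step's reaction energy goes from -32.7 kcal/mol to -26.1 kcal/mol, a shift of +6.6 kcal/mol. Among the 36 steps counted for this class, the shift has a median of +6.8 kcal/mol, eight of ten from +6.2 kcal/mol to +7.7 kcal/mol; this step, one of those counted, lies inside that span. On a further step of the class, the reaction energy at ωB97M-V/def2-TZVP is estimated as the one at B3LYP-D3(BJ)/def2-SVP plus 6.8 kcal/mol, with a margin of 0.9 kcal/mol, as far as that span reaches from the median; the margin is on the shift between the two levels alone, not on how accurate either level is. Worked on this step, -32.7 kcal/mol plus 6.8 kcal/mol makes -25.9 kcal/mol; at ωB97M-V/def2-TZVP the calculation gives -26.1 kcal/mol, 0.2 kcal/mol away, inside the margin; taken over unchanged, the value at B3LYP-D3(BJ)/def2-SVP would lie 6.6 kcal/mol from the one at ωB97M-V/def2-TZVP.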